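Here is the problem as it is set. Two molecules, `[H]/N=C(\C)CC` and `NCCO`, react as `[H]/[N:4]=[C:5](\C)CC.O[CH2:8][CH2:3][NH2:2]>>CC[C:5](C)([NH2:4])[CH2:8]O.[NH:2]=[CH2:3]`. How high is the barrier, and of the two new bonds H2-N4 and C8-C5, which is further along at the transition state? The energies are electronic energies at B3LYP-D3/TZVP in the gas phase, each side as the set optimised it, each molecule on its own: the energies and the saddle point come from the RGD1 data set, which assigned the saddle point to this reaction with a trained classifier and reports no path followed from it at a DFT level. Ours are the bond orders (Wiberg, IAO basis) and the IAO charges, at B3LYP-D3(BJ)/def2-SVP on the set's geometries.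

Begin with the drawings, as you always do. What changes? In the reactants H2 sits on N2, and C8, the carbon that carries the hydroxyl group, is bonded to C3. In the products the former H2 sits on N4 and C8 is bonded to C5. So C8-C5 forms, H2-N4 forms, C8-C3 breaks and N2-H2 breaks. C3-N2 rises to a double bond, and C5-N4 drops to a single bond. Which atoms make up the ring at the transition state? N2, H2, N4, C5, C8 and C3, a ring of six atoms.

What would you expect from the structures alone? The forecaster reasoned that handing a saturated carbon from one carbon to another inside a ring should be costly. It thought that C8 would have to carry two partial bonds with nothing around to steady any charge. The hydroxyl group on C8 and the basic N4 were expected to help somewhat. The forecaster judged that the carbon transfer would shape the transition state, with C8-C3 expected to be strongly stretched. It reasoned that N2 would keep H2 until C3 had gained double-bond character, so that N2-H2 should be lengthened only moderately.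

Now the energies. The calculation gives a barrier above the separate reactants that comes to 70.5 kcal/mol. The blind forecast of 70.0 kcal/mol for the barrier lies 0.5 kcal/mol under the calculated value and counts as a hit. For the step as a whole you find a reaction energy of 7.0 kcal/mol. The way back has a reverse barrier of 63.6 kcal/mol above the separate products.

How long are the breaking bonds? The optimised saddle point has C8-C3 measuring 2.27 Å at the transition state and N2-H2 measuring 1.64 Å. On the carbon-carbon bond: the forecast of 2.10 Å for C8-C3 is 0.17 Å shorter than the calculated value. The forecast of 1.20 Å for N2-H2 is 0.44 Å shorter than the calculated value.

That leaves the two forming bonds. On how far each has come: H2-N4 has made 75% of its change in bond order, and C8-C5 has made 24% of its change in bond order.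

The answer: a barrier of 70.5 kcal/mol above the separate reactants at B3LYP-D3/TZVP; H2-N4 further along than C8-C5 at the transition state. A second calculation, at the more reliable ωB97M-V/def2-TZVP//B3LYP-D3(BJ)/def2-SVP and with each molecule at its lowest located minimum, gives this step a forward barrier of 83.2 kcal/mol.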